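`CS[c:8]1o[cH:6][cH:1][cH:7]1.C/[CH:5]=[CH:9]\C#N`

On seeing the two structures, the forecaster thought of a cycloaddition that closes two new single bonds at once. The forecaster reasoned that the methylthio group on C8 would push the greatest frontier density onto the opposite terminus, C6. It reasoned that the cyano group on C9 would leave the neighbouring carbon, C5, the most electron-poor atom of the alkene. The bond between C6 and C5 was therefore expected to run ahead, and the bond between C8 and C9 was expected to trail it and to stay stretched at the saddle point. For the barrier, the forecaster argued that breaking up the aromaticity of the furan ring would cost stabilisation, that the cyano group should help, and that the methyl group on C5 should take some of that help away. The forecaster assumed a further price in free energy for bringing two molecules together. It thought that a nearly thermoneutral reaction should place the transition state neither near the reactants nor near the product.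

What has to be known before any of this can be tested? To begin with, who is who: partner A is `CS[c:8]1[cH:7][cH:1][cH:6]o1`, which bears C1, C6, C7 and C8, and partner B is `C/[CH:5]=[CH:9]\C#N`, which bears C5 and C9. The whole step is `CS[c:8]1o[cH:6][cH:1][cH:7]1.C/[CH:5]=[CH:9]\C#N>>CS[C@@:8]12O[C@@H:6]([CH:1]=[CH:7]1)[C@H:5](C)[C@@H:9]2C#N`. Read off the drawing, C8-C9 forms and C6-C5 forms, so a bridged bicycle with an oxygen bridge results. The reacting atoms make a ring of six atoms at the saddle point, and the path studied is the exo one.

How far apart are the reacting carbons at the top of the path? For the bond at the sulfur-bearing carbon, the optimised saddle point has C8-C9 at 2.57 Å at the transition state. The forecast of 2.55 Å for C8-C9 was 0.02 Å too short, which counts as a hit. And the other new bond? There the geometry shows C6-C5 at 1.85 Å. On that distance, the forecast of 2.15 Å for C6-C5 was 0.30 Å too long. For reference, the finished adduct holds C8-C9 at 1.60 Å at the product end of the path and C6-C5 at 1.57 Å.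

A length alone does not say how much of a bond exists, so a second yardstick is needed, and its definition has to be fixed: the charges are IAO charges and the bond orders are of Wiberg's kind, in the IAO basis, at B3LYP-D3(BJ)/def2-SVP. By that yardstick C8-C9 has made 23% of its change in bond order at the transition state, while C6-C5 has made 64% of its change in bond order. What does that make of the pair as a whole? In the calculation, the two forming bonds have made 43% of their change in bond order on average. Where the saddle point lies on the way from reactants to product is then settled: the blind forecast that the transition state would be central holds: the transition state is central.

What does it cost to get there? An energy means nothing until its convention is named: barriers are counted from the separated molecules; unless something else is named they are given in free energy (low modes after Grimme, 1 M), in the gas phase, at ωB97M-V/def2-TZVP//B3LYP-D3(BJ)/def2-SVP. The purely electronic part can be taken apart, and the 20.7 kcal/mol of electronic energy to distort partner A, the 17.8 kcal/mol of electronic energy to distort partner B and the electronic interaction energy of -23.0 kcal/mol between them add up to the barrier of 15.5 kcal/mol in electronic energy above the separated molecules at B3LYP-D3(BJ)/def2-SVP in the gas phase. Does a surrounding medium matter? According to the continuum treatment, going from the gas phase to the SMD (solvation model based on density) continuum model of acetonitrile at B3LYP-D3(BJ)/def2-SVP, in electronic energy, moves the barrier, counted from the separated molecules, by 0.4 kcal/mol, which counts as about the same. How uniform is the answer across methods? With the saddle point and the minima on both sides kept as optimised at B3LYP-D3(BJ)/def2-SVP, the barrier in free energy (low modes after Grimme, 1 M) above the separated molecules in the gas phase comes to 29.0 kcal/mol at B3LYP-D3(BJ)/def2-SVP, 29.3 kcal/mol at B3LYP-D3(BJ)/6-31G(d), 31.8 kcal/mol at M06-2X/6-31G(d), 32.9 kcal/mol at ωB97X-D/def2-SVP and 34.9 kcal/mol at ωB97M-V/def2-TZVP. Which of these values is the one to carry forward? The climb to the saddle point comes out of the calculation as a barrier in free energy (low modes after Grimme, 1 M) above the separated molecules at ωB97M-V/def2-TZVP//B3LYP-D3(BJ)/def2-SVP in the gas phase that comes to 34.9 kcal/mol. The blind forecast of 27.0 kcal/mol for the barrier in free energy (low modes after Grimme, 1 M) above the separated molecules at ωB97M-V/def2-TZVP//B3LYP-D3(BJ)/def2-SVP in the gas phase was 7.9 kcal/mol too low.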